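Two bonds are at stake in `CCC/[C:3](=[CH:9]/[CH-:6][N+:2]#[C:5]C)[CH3:10]>>CCC[C:3](/[CH:9]=[CH:6]\[N:2]=[CH:5]\C)=[CH2:10]`: H10-C10 breaks and H10-C5 forms.

As drawn, from left to right, this step is a [1,6] shift of hydrogen from a methyl group, cis to the dipole on the far carbon of the vinyl group, to the nitrile carbon of a C-vinyl nitrile ylide, giving a 2-azatriene.

In the reactant, C5 is the nitrile carbon, triple-bonded to N2 and carrying a methyl group. N2 bears the formal positive charge and C6 the formal negative one. C6 is joined to C9, C9 is joined by a double bond to C3, and C3 carries C10 and a propyl chain. The hydrogen H10 sits on C10 at the start and on C5 at the end, and the chain from one of these carbons to the other has six atoms: C10, C3, C9, C6, N2 and C5.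

What has to happen along that chain? C10-C3 rises to a double bond, C3-C9 drops to a single bond and C9-C6 rises to a double bond. In the product both formal charges are gone, and N2 and C5 are joined by a double bond.

How high is the climb to the saddle point? What follows is electronic energy at ωB97M-V/def2-TZVP on geometries from B3LYP-D3(BJ)/def2-SVP in the gas phase, with each barrier counted from the reactant at its lowest located minimum, wherever nothing else is named. This hydrogen shift has a barrier that comes to 15.1 kcal/mol above the reactant at its lowest located minimum, in electronic energy at ωB97M-V/def2-TZVP//B3LYP-D3(BJ)/def2-SVP in the gas phase.

From which point is that climb counted? The reactant has its lowest minimum, and the path has a minimum at its reactant end, a starting point of its own. From that second point the step has a barrier that comes to 13.8 kcal/mol above the minimum at the reactant end of the path, in electronic energy at ωB97M-V/def2-TZVP//B3LYP-D3(BJ)/def2-SVP in the gas phase.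

What becomes of the number when the structures stay and the method for the energy changes? Level after level on the same structures (the saddle point and the minima on both sides, from B3LYP-D3(BJ)/def2-SVP), the barrier in electronic energy above the reactant at its lowest located minimum in the gas phase reads 12.8 kcal/mol at B3LYP-D3(BJ)/def2-SVP, 12.8 kcal/mol at B3LYP-D3(BJ)/6-31G(d), 14.2 kcal/mol at B3LYP-D3(BJ)/def2-TZVP, 14.0 kcal/mol at ωB97X-D/6-311+G(d,p) and 15.1 kcal/mol at ωB97M-V/def2-TZVP. Each of these levels can also be held against the one that produced the geometries. To begin with, set against B3LYP-D3(BJ)/def2-SVP, B3LYP-D3(BJ)/6-31G(d)//B3LYP-D3(BJ)/def2-SVP moves the barrier, counted from the reactant at its lowest located minimum, by 0.0 kcal/mol: the two values count as about the same; both barriers are in electronic energy in the gas phase. Next, set against B3LYP-D3(BJ)/def2-SVP, B3LYP-D3(BJ)/def2-TZVP//B3LYP-D3(BJ)/def2-SVP raises the barrier, counted from the reactant at its lowest located minimum, by 1.4 kcal/mol; both barriers are in electronic energy in the gas phase. Last of the three, set against B3LYP-D3(BJ)/def2-SVP, ωB97X-D/6-311+G(d,p)//B3LYP-D3(BJ)/def2-SVP raises the barrier, counted from the reactant at its lowest located minimum, by 1.2 kcal/mol; both barriers are in electronic energy in the gas phase.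

Does a surrounding medium move the barrier? Two continuum treatments of each of two media are at hand. For the first medium, the barrier, counted from the reactant at its lowest located minimum, moves by 0.6 kcal/mol on the way from the gas phase into a conductor-like polarizable continuum model of toluene, at B3LYP-D3(BJ)/def2-SVP, in electronic energy: the two values count as about the same. With its second treatment, the barrier, counted from the reactant at its lowest located minimum, rises by 1.2 kcal/mol on the way from the gas phase into the SMD (solvation model based on density) continuum model of toluene, at B3LYP-D3(BJ)/def2-SVP, in electronic energy. For the second medium, the barrier, counted from the reactant at its lowest located minimum, rises by 1.1 kcal/mol on the way from the gas phase into a conductor-like polarizable continuum model of acetonitrile, at B3LYP-D3(BJ)/def2-SVP, in electronic energy. With its second treatment, the barrier, counted from the reactant at its lowest located minimum, rises by 1.6 kcal/mol on the way from the gas phase into the SMD (solvation model based on density) continuum model of acetonitrile, at B3LYP-D3(BJ)/def2-SVP, in electronic energy.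

Where does the step lead? The step has a reaction energy that comes to -17.4 kcal/mol between the minima at the two ends of the path, in electronic energy at B3LYP-D3(BJ)/def2-SVP in the gas phase. It has a reaction energy that comes to -23.0 kcal/mol between the minima at the two ends of the path, in electronic energy at ωB97M-V/def2-TZVP//B3LYP-D3(BJ)/def2-SVP in the gas phase.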